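`C[CH:7]=[N+:5]=[N-:4].C/[CH:8]=[CH:3]/CO`

Five atoms, C7, N5, N4, C3 and C8, make up the ring in which the bonds change in `C[CH:7]=[N+:5]=[N-:4].C/[CH:8]=[CH:3]/CO>>C[C@@H:7]1[N:5]=[N:4][C@@H:3](CO)[C@@H:8]1C`. The step drawn here, read from left to right, is a 1,3-dipolar cycloaddition of a diazo compound to an alkene. The diazo compound carries a methyl group on C7, and N4 is its terminal nitrogen; the alkene carries a methyl group on C8 and a hydroxymethyl group on C3. C7-C8 forms and N4-C3 forms, so the two ends of the diazo unit are joined to the two alkene carbons. C8-C3 drops to a single bond and C7-N5 drops to a single bond. How high does the saddle point of this step stand? And how does the answer depend on the kind of energy quoted and on the level of theory?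

Unless something else is named, barriers are counted from the separated molecules and given in electronic energy, in the gas phase, at ωB97M-V/def2-TZVP//B3LYP-D3(BJ)/def2-SVP. On this convention the step has a barrier of 15.6 kcal/mol above the separated molecules, in electronic energy at ωB97M-V/def2-TZVP//B3LYP-D3(BJ)/def2-SVP in the gas phase. The same saddle point can be quoted in other kinds of energy. The first of them gives a barrier of 17.4 kcal/mol above the separated molecules, in electronic energy with zero-point energy at ωB97M-V/def2-TZVP//B3LYP-D3(BJ)/def2-SVP in the gas phase. At B3LYP-D3(BJ)/def2-SVP in the gas phase, electronic energy with zero-point energy in place of electronic energy raises the barrier, counted from the separated molecules, by 1.8 kcal/mol. Next comes a barrier of 16.5 kcal/mol above the separated molecules, in enthalpy at ωB97M-V/def2-TZVP//B3LYP-D3(BJ)/def2-SVP in the gas phase. At B3LYP-D3(BJ)/def2-SVP in the gas phase, enthalpy in place of electronic energy moves the barrier, counted from the separated molecules, by 0.9 kcal/mol: the two values count as about the same.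

The free energy of activation is the difference in Gibbs free energy between the saddle point and the separated reactants, the quantity that enters the rate constant of transition state theory. For this step the calculation arrives at a barrier of 30.5 kcal/mol above the separated molecules, in free energy (harmonic, 1 atm) at ωB97M-V/def2-TZVP//B3LYP-D3(BJ)/def2-SVP in the gas phase. At B3LYP-D3(BJ)/def2-SVP in the gas phase, free energy (harmonic, 1 atm) in place of electronic energy raises the barrier, counted from the separated molecules, by 14.9 kcal/mol. The low modes receive a separate treatment in the next figure, a barrier of 30.7 kcal/mol above the separated molecules, in free energy (low modes after Grimme, 1 atm) at ωB97M-V/def2-TZVP//B3LYP-D3(BJ)/def2-SVP in the gas phase. The standard state is the remaining choice, and a change of it leads to a barrier of 28.6 kcal/mol above the separated molecules, in free energy (harmonic, 1 M) at ωB97M-V/def2-TZVP//B3LYP-D3(BJ)/def2-SVP in the gas phase. With the low modes treated separately as well, the value is a barrier of 28.8 kcal/mol above the separated molecules, in free energy (low modes after Grimme, 1 M) at ωB97M-V/def2-TZVP//B3LYP-D3(BJ)/def2-SVP in the gas phase.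

In the next comparison the geometries stay fixed and the level of theory is exchanged. The barrier in electronic energy above the separated molecules in the gas phase, always with the saddle point and the minima on both sides as optimised at B3LYP-D3(BJ)/def2-SVP, comes to 11.5 kcal/mol at B3LYP-D3(BJ)/def2-SVP, 17.9 kcal/mol at B3LYP/6-31G(d), 13.2 kcal/mol at M06-2X/6-31G(d), 11.2 kcal/mol at PBE0-D3(BJ)/def2-SVP and 15.6 kcal/mol at ωB97M-V/def2-TZVP. Set against the level of the geometries, from B3LYP-D3(BJ)/def2-SVP to B3LYP/6-31G(d)//B3LYP-D3(BJ)/def2-SVP the barrier, counted from the separated molecules, rises by 6.4 kcal/mol; both barriers are in electronic energy in the gas phase. In a second comparison, from B3LYP-D3(BJ)/def2-SVP to M06-2X/6-31G(d)//B3LYP-D3(BJ)/def2-SVP the barrier, counted from the separated molecules, rises by 1.7 kcal/mol; both barriers are in electronic energy in the gas phase. In a third, from B3LYP-D3(BJ)/def2-SVP to PBE0-D3(BJ)/def2-SVP//B3LYP-D3(BJ)/def2-SVP the barrier, counted from the separated molecules, moves by 0.3 kcal/mol: the two values count as about the same; both barriers are in electronic energy in the gas phase.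

The step leads to `C[C@@H]1[C@H](C)N=N[C@H]1CO`, a five-membered ring that holds a nitrogen-nitrogen double bond. The step shows a reaction energy of -29.4 kcal/mol between the minima at the two ends of the path, in electronic energy at B3LYP-D3(BJ)/def2-SVP in the gas phase. The step has a reaction energy of -37.3 kcal/mol between the minima at the two ends of the path, in electronic energy at ωB97M-V/def2-TZVP//B3LYP-D3(BJ)/def2-SVP in the gas phase.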